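You start with what the forecaster had in front of it, the drawings alone. It could see the structures, the bonds that change, the level and the medium, and it could see no number from the calculation. Here is the step: `O=[C:2]1[CH2:6][CH:4]=[C:8](F)[CH2:5][O:9]1>>O=[C:2]=[O:9].F[C:8]([CH:4]=[CH2:6])=[CH2:5]`.

What do you have in the reactant? `O=[C:2]1[CH2:6][CH:4]=[C:8](F)[CH2:5][O:9]1` is a six-membered ring of O9, C2, C6, C4, C8 and C5. C2 carries a carbonyl oxygen and is bonded to both O9 and C6, so the ring contains an ester group. C4 and C8 share the ring double bond, fluorine is bonded to C8, and C5 links C8 to O9. On the product side stand carbon dioxide, `O=[C:2]=[O:9]`, and the fluorinated diene `[CH2:6]=[CH:4][C:8](=[CH2:5])F`. Which bonds change? C6-C2 and C5-O9 break. O9-C2, C6-C4 and C8-C5 each rise to a double bond, and C4-C8 drops to a single bond.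

What would somebody with only this drawing say about the climb? The forecaster reasoned that the reactant was a stable closed-shell ester with nothing pent up to release. It thought the driving force would come mostly from the freed carbon dioxide and the entropy of fragmentation. The forecaster judged that the fluorine on C8 would lower the barrier a little against the parent without fluorine.

And the lengths? The forecaster reasoned that C5-O9 was the weaker and more polar of the two breaking bonds. It expected the cleavage of that bond to lead and C6-C2 to lag.

What about the look of the saddle point? The forecaster thought the reaction would be only mildly exergonic. It concluded that the transition state should lie in the middle of the path.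

Now you open the calculation, and you begin with the energies. Barriers are counted from the minimum at the reactant end of the path; unless something else is named they are given in free energy (low modes after Grimme, 1 M), in the gas phase, at ωB97X-D/def2-SVP//B3LYP-D3(BJ)/def2-SVP. The overall balance of the step is a reaction energy in free energy (low modes after Grimme, 1 M) between the minima at the two ends of the path at ωB97X-D/def2-SVP//B3LYP-D3(BJ)/def2-SVP in the gas phase that comes to -3.7 kcal/mol. How high is the climb? On the geometries optimised at B3LYP-D3(BJ)/def2-SVP, the saddle point's and those of the minima on both sides, the barrier in free energy (low modes after Grimme, 1 M) above the minimum at the reactant end of the path in the gas phase comes to 40.5 kcal/mol at B3LYP-D3(BJ)/def2-SVP, 46.2 kcal/mol at ωB97M-V/def2-TZVP, 43.6 kcal/mol at ωB97X-D/6-311+G(d,p), 45.2 kcal/mol at ωB97X-D/def2-TZVP and 48.2 kcal/mol at ωB97X-D/def2-SVP. The blind forecast of 46.0 kcal/mol for the barrier in free energy (low modes after Grimme, 1 M) above the minimum at the reactant end of the path at ωB97X-D/def2-SVP//B3LYP-D3(BJ)/def2-SVP in the gas phase was 2.2 kcal/mol too low.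

Next comes the geometry. The calculation locates a saddle point with a single imaginary frequency of 597i cm-1. What happens to the carbon-carbon bond that breaks? The optimised structures have C6-C2 at 1.52 Å at the reactant end of the path and C6-C2 at 1.76 Å at the transition state. The forecast of 2.28 Å for C6-C2 was 0.52 Å too long. And the carbon-oxygen bond that breaks? For this one you read C5-O9 at 1.42 Å at the reactant end of the path and C5-O9 at 2.15 Å at the transition state. The forecast of 2.05 Å for C5-O9 was 0.10 Å too short, which counts as a hit.

The remaining questions need one convention: charges are IAO charges and bond orders are Wiberg bond orders in the IAO basis, at B3LYP-D3(BJ)/def2-SVP. Stay on the two breaking bonds and you find a C6-C2 bond order of 0.62 at the transition state and a C5-O9 bond order of 0.32. Around the ring, the bonds bound for double-bond character show a C6-C4 bond order of 1.29, a C8-C5 bond order of 1.43 and an O9-C2 bond order of 1.50. The remaining ring bond has a C4-C8 bond order of 1.40.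

What do the atoms at the carbon-oxygen break carry? O9 has a charge of -0.33 e on O9 at the reactant end of the path, and then a charge of -0.42 e on O9 at the transition state. For its partner you have a charge of -0.06 e on C5 at the reactant end of the path, and then a charge of -0.14 e on C5 at the transition state.

Which motion carries the reaction over the saddle point? Of the stretching of the two breaking bonds in the imaginary mode, C6-C2 makes up 60%. The step has a synchronicity of 0.70 at the transition state.

How far have the breaking bonds come? C6-C2 has covered 36% of the way to its product bond order at the transition state. C5-O9 has covered 67% of the way to its product bond order. The two breaking bonds have made 51% of their change in bond order on average. The blind forecast that the transition state would be central holds: this is a central transition state.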